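Which groups sit on or next to the reacting atoms in `CC(C)C[C:9]([C:1](C)=[O:8])=[C:10]=[O:2].C[C:6]#[CH:4]>>CC(C)C[c:9]1[c:1](C)[o:8][c:6](C)[cH:4][c:10]1=[O:2]`?

As drawn, from left to right, this step is a [4+2] cycloaddition of an alpha-oxoketene with an alkyne to a 4H-pyran-4-one.

In `C[C:1](=[O:8])[C:9](=[C:10]=[O:2])CC(C)C`, C9 carries three things as drawn: an isobutyl group, the acetyl carbon C1, and a double bond to C10. C1 bears a methyl group and is doubly bonded to the carbonyl oxygen O8. C10 has no substituent beyond C9 and O2, to which it is joined by a double bond, and this makes C9, C10 and O2 the ketene unit. The acetyl group therefore stands directly on the ketene unit, and O8 lies three bonds away from C10 along the chain O8, C1, C9, C10.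

What does the other molecule bring? `[CH:4]#[C:6]C` is propyne. A triple bond joins C6 and C4; C6 bears a methyl group, and C4 bears a hydrogen.

Which atoms of the two molecules become joined? Two bonds form, and each links one molecule to the other. O8-C6 joins the carbonyl oxygen to the alkyne carbon with the methyl group. C10-C4 joins the ketene carbon to the alkyne carbon with the hydrogen.

What becomes of the bonds already there? O8-C1 drops to a single bond. C1-C9 rises to a double bond. C9-C10 drops to a single bond. C6-C4 drops to a double bond. Every pair of atoms joined in the reactants stays joined, and no hydrogen changes its place.

What is new in `C[c:6]1[cH:4][c:10](=[O:2])[c:9](CC(C)C)[c:1](C)[o:8]1`? The two new bonds close a six-membered ring of five carbons and the oxygen O8. O8 now stands in that ring between C1 and C6, each with its methyl group, and C10 is the ring's carbonyl carbon, bearing O2.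

Counted from the separated molecules; in this class two molecules meet at the saddle point; all at B3LYP-D3(BJ)/def2-SVP, geometries and harmonic frequencies too, as ideal gases at 298.15 K and 1 atm each. Added here are the changes in zero-point energy and thermal enthalpy and the entropy term, which is minus the temperature times the change in entropy. In electronic energy 15.9 kcal/mol, in free energy 29.4 kcal/mol: this reaction's correction comes to +13.5 kcal/mol. By itself the entropy term is +13.3 kcal/mol: two molecules that moved freely are one unit at the saddle point, and that motion is now vibration. Over 239 counted reactions of the class: a median of +12.7 kcal/mol, +11.4 kcal/mol to +13.9 kcal/mol for four in five; here it lies inside that range. What to try on a further reaction of the class: add 12.7 kcal/mol, allow a margin of 1.3 kcal/mol; at least four cases in five stayed inside that. This reaction's own sum, 28.6 kcal/mol, misses the computed 29.4 kcal/mol by 0.8 kcal/mol: inside the margin.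

How often such an estimate holds was counted on some computed cases of the class; for further cases it may hold less often.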